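Which bonds change when a nitrile sulfide meets the cyano group of an ester, and what stands on each side of the step?

Begin with what the drawing shows: `C[C:6]#[N+:5][S-:3].COC(=O)[C:2]#[N:9]>>COC(=O)[c:2]1[s:3][n:5][c:6](C)[n:9]1`.

The step drawn here, read from left to right, is a 1,3-dipolar cycloaddition of a nitrile sulfide to a cyano group.

On the left stand two separate molecules. In the nitrile sulfide a methyl group sits on C6, and C6 is joined to N5 by a triple bond. N5 carries a formal positive charge and S3, at the end of the chain, a formal negative charge. In the other molecule the ester group sits directly on C2, which is joined by a triple bond to N9, the end atom of the cyano group.

On the right stands one molecule, a five-membered ring built from C2, S3, N5, C6 and N9, with no formal charges. Two bonds are new. C6-N9 forms between the carbon bearing the methyl group and the cyano nitrogen, and S3-C2 forms between the sulfur and the carbon bearing the ester group. No bond breaks as drawn. C6-N5 and N9-C2, triple bonds on the left, are bonds of the ring on the right, and neither is a triple bond there.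

In this class two molecules become one; both reaction energies are taken between the separate, relaxed molecules of the two sides, the reactant side's energy being taken off the product side's; geometries, harmonic frequencies and energies are all computed at B3LYP-D3(BJ)/def2-SVP in the gas phase; each species counts as an ideal gas at 1 atm, 298.15 K. This step's reaction energy is -57.5 kcal/mol in electronic energy and -41.1 kcal/mol in free energy: a correction of +16.4 kcal/mol. Two molecules end as one, so free motion has turned into vibration: the entropy term alone comes to +13.9 kcal/mol; zero-point energy and thermal enthalpy make up the other +2.5 kcal/mol of the correction. Class aside, over 22,021 computed steps in which two molecules become one, none larger than 28 non-hydrogen atoms, the middle one of the corrections is +18.1 kcal/mol; four in five stay between +16.1 kcal/mol and +19.7 kcal/mol; for a similar step of a class not counted here: add 18.1 kcal/mol to its electronic reaction energy; margin 2.0 kcal/mol. That count is mostly of cycloadditions, though, and a whole class of any kind can lie outside its margin, often at about 15 kcal/mol. Narrowed to this class (61 counted steps) the median correction is +17.4 kcal/mol and four in five fall between +16.4 kcal/mol and +18.3 kcal/mol; this step's own correction lies at the lower end of that range. With the class known, add 17.4 kcal/mol to a further step's electronic reaction energy to get the one in free energy, with a margin of 1.0 kcal/mol (how far that range reaches from its median); a margin here is on the correction alone, not on the reaction energy's own accuracy. On this step, by the count of molecules alone, -57.5 kcal/mol plus 18.1 kcal/mol gives -39.4 kcal/mol, 1.7 kcal/mol from the computed -41.1 kcal/mol: inside the count's margin of 2.0 kcal/mol. The class's rule yields -57.5 kcal/mol plus 17.4 kcal/mol, that is -40.1 kcal/mol, and leaves 1.0 kcal/mol to the computed -41.1 kcal/mol: inside the class's margin of 1.0 kcal/mol; of the two the class's rule lands nearer.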